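`C[C:8](=[O:2])[C:10](c1cccnc1)=[C:3]=[O:7].C[C:9]#[CH:4]>>C[c:8]1[o:2][c:9](C)[cH:4][c:3](=[O:7])[c:10]1-c1cccnc1`

`C[C:8](=[O:2])[C:10](c1cccnc1)=[C:3]=[O:7].CO[C:9]#[CH:4]>>CO[c:9]1[o:2][c:8](C)[c:10](-c2cccnc2)[c:3](=[O:7])[cH:4]1`

The two reactions drawn here belong to one class: read from left to right, each is a [4+2] cycloaddition of an alpha-oxoketene with an alkyne to a 4H-pyran-4-one.

The single change between the two structures is the group on C9 of the alkyne: a methyl group in the methyl member, and a methoxy group, joined through its oxygen, in the methoxy member. The other partner is the same in both reactions. It is an alpha-oxoketene in which an acetyl group, with carbonyl carbon C8 and oxygen O2, and a pyridine ring both stand on C10. C10 is doubly bonded to the ketene carbon C3, which is doubly bonded to O7. The alkyne has its triple bond between C9 and C4, and C4 carries a hydrogen. In both members two bonds form, O2-C9 and C3-C4, and no bond breaks. O2-C8 drops to a single bond, C10-C3 drops to a single bond, C9-C4 drops to a double bond, and C8-C10 rises to a double bond. The changed group sits directly on a reacting atom: C9 is the atom that takes up the new bond to O2. Each product is a six-membered ring with one ring oxygen. Read around the ring, the atoms are O2, C9, C4, C3, C10 and C8. C3 is the carbonyl carbon opposite O2 and holds O7, C10 carries the pyridine ring, and C8 carries the methyl group of the acetyl group. C9 carries the methyl group in the methyl member's product and the methoxy group in the methoxy member's.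

The barriers are given in electronic energy, all of them at B3LYP-D3(BJ)/def2-SVP; no lower barrier is named where the two lie within 1.0 kcal/mol; both members' barriers are counted from the separated molecules; both media use one set of geometries, optimised in the gas phase. In the gas phase, the methyl member has a barrier of 14.4 kcal/mol and the methoxy member one of 5.6 kcal/mol; the methoxy member's is the lower by 8.8 kcal/mol. In a conductor-like polarizable continuum model of toluene one finds a barrier of 15.3 kcal/mol for the methyl member and of 6.9 kcal/mol for the methoxy member: the two lie 8.4 kcal/mol apart, and the methoxy member has the lower barrier. The methyl member's barrier moves by +0.9 kcal/mol from the gas phase to the conductor-like model of toluene, the methoxy member's by +1.3 kcal/mol; the gap between the two, counted as the methoxy member's barrier less the methyl member's, changes from -8.8 kcal/mol to -8.4 kcal/mol, by 0.4 kcal/mol. For the 301 pairs counted in this class, which 218 reactions make up, a gap moves by 0.2 kcal/mol in the median where a barrier moves by 1.4 kcal/mol (sizes alone), and by 0.4 kcal/mol or less in eight pairs of ten; the order that is called in the gas phase, in 196 pairs, stands in the conductor-like model of toluene in 181, is turned round in none and is too close to call in 15; the count takes in this pair too. Where a further pair of the class comes in, the gap in the conductor-like model of toluene is estimated as the gap in the gas phase, plus or minus 0.4 kcal/mol in eight cases of ten; against a gap's 0.2 kcal/mol, a barrier's own median move is 1.4 kcal/mol: twice as much or more; these numbers leave aside how near the continuum model comes to the truth. Here the gap moves by 0.4 kcal/mol, which is within the allowance of 0.4 kcal/mol; the order of the two holds, with the methoxy member the lower in the gas phase as in the conductor-like model of toluene.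

How often such an estimate holds was counted on some computed cases of the class; for further cases it may hold less often.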